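What can be read off the drawings before any energy is known? The diene `[CH2:3]=[CH:7][C:6](=[CH2:8])Cl` carries chlorine on C6, an inner carbon, and its two methylene ends are C8, next to C6, and C3, next to C7. In `[CH2:9]=[CH:1]C(=O)C(F)(F)F` the alkene carbon C1 bears the carbonyl group, which in turn holds the trifluoromethyl group, and C9 is the free methylene end. The new bonds C3-C9 and C8-C1 form. C7-C6 rises to a double bond, while C3-C7, C6-C8 and C9-C1 each drop to a single bond. The product is `O=C([C@@H]1CCC=C(Cl)C1)C(F)(F)F`. At the saddle point the reacting atoms form a ring of six atoms, in the exo shape, with the ketone's carbonyl group s-cis to the C9-C1 double bond.

How high would one put the climb from the structures alone? The forecaster reasoned that the trifluoromethyl ketone pulls electrons out of the alkene strongly, so that the orbital gap to the diene should be small. It thought that chlorine should help the diene only weakly. The forecaster expected the exo shape to cost some stabilisation. For the reaction energy, the forecaster reasoned that two pi bonds would become two sigma bonds, and that the substituents should change this hardly at all.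

What has to be fixed before a number means anything? The convention: energies are given in electronic energy at ωB97M-V/def2-TZVP//B3LYP-D3(BJ)/def2-SVP in the gas phase, unless something else is named, and a barrier is counted from the separated molecules. For this saddle point the calculation finds a barrier in electronic energy above the separated molecules at ωB97M-V/def2-TZVP//B3LYP-D3(BJ)/def2-SVP in the gas phase that comes to 15.2 kcal/mol. On the height of the climb, the blind forecast of 17.5 kcal/mol for the barrier in electronic energy above the separated molecules at ωB97M-V/def2-TZVP//B3LYP-D3(BJ)/def2-SVP in the gas phase came out 2.3 kcal/mol too high. Between the two sides lies a reaction energy in electronic energy between the separate, relaxed molecules of the two sides at ωB97M-V/def2-TZVP//B3LYP-D3(BJ)/def2-SVP in the gas phase that comes to -47.4 kcal/mol. The blind forecast of -38.0 kcal/mol for the reaction energy in electronic energy between the separate, relaxed molecules of the two sides at ωB97M-V/def2-TZVP//B3LYP-D3(BJ)/def2-SVP in the gas phase came out 9.4 kcal/mol too high.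

From where else can the count start? The two partners form a complex, and from it the same saddle point has a barrier in electronic energy above the complex of the two partners at ωB97M-V/def2-TZVP//B3LYP-D3(BJ)/def2-SVP in the gas phase that comes to 18.3 kcal/mol. How far apart do the two zeros lie at the geometry's own level? There, counted from the complex of the two partners the barrier in electronic energy at B3LYP-D3(BJ)/def2-SVP in the gas phase is 5.4 kcal/mol higher than counted from the separated molecules. One caution: in a basis of this size each partner borrows the other's basis functions once the two are close, which lowers the complex and the transition state by a few kcal/mol against the separated molecules (basis-set superposition).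

What do other levels make of the same geometries? Side by side, keeping the structures of the saddle point and of the minima on both sides as B3LYP-D3(BJ)/def2-SVP gave them, the barrier in electronic energy above the separated molecules in the gas phase is 7.9 kcal/mol at B3LYP-D3(BJ)/def2-SVP, 12.3 kcal/mol at M06-2X/6-311+G(d,p), 10.5 kcal/mol at M06-2X/6-31G(d) and 15.2 kcal/mol at ωB97M-V/def2-TZVP. As a shift, set against B3LYP-D3(BJ)/def2-SVP, M06-2X/6-311+G(d,p)//B3LYP-D3(BJ)/def2-SVP raises the barrier, counted from the separated molecules, by 4.5 kcal/mol, both in electronic energy in the gas phase. Likewise, set against B3LYP-D3(BJ)/def2-SVP, M06-2X/6-31G(d)//B3LYP-D3(BJ)/def2-SVP raises the barrier, counted from the separated molecules, by 2.7 kcal/mol, both in electronic energy in the gas phase.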